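The question is which bonds change in `O=[c:6]1[o:2][c:4](-c2ccc(-c3ccncc3)cc2)[n:9][s:8]1>>O=[C:6]=[O:2].c1cc(-c2ccc([C:4]#[N+:9][S-:8])cc2)ccn1` and what barrier the calculation gives for that change. The step drawn here, read from left to right, is a loss of carbon dioxide from a 1,3,4-oxathiazol-2-one to a nitrile sulfide. Two bonds have to break, C4-O2 and S8-C6, and no bond forms between atoms that were apart: the other two changes lie in bonds already present, C4-N9 and C6-O2. The reactant `O=[c:6]1[o:2][c:4](-c2ccc(-c3ccncc3)cc2)[n:9][s:8]1` is a neutral five-membered ring that runs through C6, O2, C4, N9 and S8 and closes back on C6. C6 is the ring's carbonyl carbon: it bears an exocyclic oxygen and has O2 and S8 as its ring neighbours. C4 stands between O2 and N9 and carries the one substituent of the ring, a para-disubstituted benzene ring. The opposite carbon of that benzene ring is joined to a pyridine ring, through the pyridine carbon that faces its nitrogen across the ring. N9 and S8 are bonded to each other and carry no further group. Breaking C4-O2 and S8-C6 cuts the ring in two places and gives two molecules. C6 and O2 depart with the exocyclic oxygen as `O=[C:6]=[O:2]`, in which C6-O2 rises to a double bond and C6 bears two oxygens and nothing else. The other molecule is the open chain `[S-:8][N+:9]#[C:4]c1ccc(-c2ccncc2)cc1`: C4-N9 is drawn as a triple bond, C4 bears the aryl group and N9, N9 has a formal positive charge, and S8, now terminal, has a formal negative charge. On geometries from B3LYP-D3(BJ)/def2-SVP throughout: electronic energies in the gas phase, with barriers from the reactant at its lowest located minimum. Between B3LYP-D3(BJ)/def2-SVP and B3LYP-D3(BJ)/def2-TZVP this step's barrier moves by -0.5 kcal/mol: from 34.0 kcal/mol to 33.5 kcal/mol. Eight of ten of the 97 steps of its class computed alike show a move between -0.8 kcal/mol and -0.3 kcal/mol, with a median of -0.6 kcal/mol: this step lies inside that span. In eight of ten or more of these steps the class's median, added to the barrier at B3LYP-D3(BJ)/def2-SVP, gave the barrier at B3LYP-D3(BJ)/def2-TZVP to within 0.3 kcal/mol: on a next step of the class computed alike allow for that much. Tried on this step: 33.4 kcal/mol expected, 33.5 kcal/mol found at B3LYP-D3(BJ)/def2-TZVP: off by 0.1 kcal/mol, inside the allowance. With the geometries unchanged, a better level, ωB97M-V/def2-TZVP, gives this step a barrier of 41.9 kcal/mol.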